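Start with the groups on the reacting atoms, and keep this drawing in front of you: `CC/[CH:4]=[N+:1](/C)[O-:8].FC(F)(F)C(F)(F)[CH:2]=[CH2:6]>>CC[C@H:4]1[N:1](C)[O:8][C@H:2](C(F)(F)C(F)(F)F)[CH2:6]1`. What does C4 carry? An ethyl group and a hydrogen. Its neighbour N1 bears a methyl group and O8, with the positive formal charge on N1 and the negative one on O8. And the other molecule? C2 carries the pentafluoroethyl group, while C6 is a bare methylene end.

The step drawn here, read from left to right, is a 1,3-dipolar cycloaddition of a nitrone to an alkene.

Which bonds change in the drawing? Two bonds form, C4-C6 and O8-C2, and a five-membered ring closes in the product. C4-N1 drops to a single bond, and C6-C2 drops to a single bond. At the saddle point the reacting atoms form a ring of five atoms, in the endo arrangement, with pentafluoroethyl as the reference group. Note where that structure comes from: the saddle point and the minima on both sides were optimised at B3LYP-D3(BJ)/def2-SVP, and every other level you meet today is a single point on those structures.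

Two questions stand open. How high is the barrier? And how far does that number differ from one level to another?

For all that comes now, the level is B3LYP-D3(BJ)/def2-SVP in the gas phase, the energies are given in electronic energy and a barrier is counted from the separated molecules, unless something else is named.

How high, then? The calculation finds a barrier of 5.0 kcal/mol above the separated molecules, in electronic energy at B3LYP-D3(BJ)/def2-SVP in the gas phase. What do the other levels give on these structures? The first of them yields a barrier of 13.4 kcal/mol above the separated molecules, in electronic energy at B3LYP/6-31G(d)//B3LYP-D3(BJ)/def2-SVP in the gas phase. Next in line stands a barrier of 4.0 kcal/mol above the separated molecules, in electronic energy at PBE0-D3(BJ)/def2-SVP//B3LYP-D3(BJ)/def2-SVP in the gas phase. Then you read a barrier of 10.9 kcal/mol above the separated molecules, in electronic energy at PBE0-D3(BJ)/def2-TZVP//B3LYP-D3(BJ)/def2-SVP in the gas phase. The final pair opens with a barrier of 12.2 kcal/mol above the separated molecules, in electronic energy at ωB97X-D/6-311+G(d,p)//B3LYP-D3(BJ)/def2-SVP in the gas phase. It closes with a barrier of 15.0 kcal/mol above the separated molecules, in electronic energy at ωB97X-D/def2-TZVP//B3LYP-D3(BJ)/def2-SVP in the gas phase.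

What about the product side of the step? The geometry's own level has a -31.9 kcal/mol reaction energy between the separate, relaxed molecules of the two sides, in electronic energy at B3LYP-D3(BJ)/def2-SVP in the gas phase. The next level comes to a -25.9 kcal/mol reaction energy between the separate, relaxed molecules of the two sides, in electronic energy at B3LYP/6-31G(d)//B3LYP-D3(BJ)/def2-SVP in the gas phase. You then meet a -38.9 kcal/mol reaction energy between the separate, relaxed molecules of the two sides, in electronic energy at PBE0-D3(BJ)/def2-SVP//B3LYP-D3(BJ)/def2-SVP in the gas phase, and next to it a -31.6 kcal/mol reaction energy between the separate, relaxed molecules of the two sides, in electronic energy at PBE0-D3(BJ)/def2-TZVP//B3LYP-D3(BJ)/def2-SVP in the gas phase. Closing the list stand a -31.9 kcal/mol reaction energy between the separate, relaxed molecules of the two sides, in electronic energy at ωB97X-D/6-311+G(d,p)//B3LYP-D3(BJ)/def2-SVP in the gas phase and a -30.2 kcal/mol reaction energy between the separate, relaxed molecules of the two sides, in electronic energy at ωB97X-D/def2-TZVP//B3LYP-D3(BJ)/def2-SVP in the gas phase.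

Now go back to the barriers and put each one beside the geometry's own level, in the order you have just walked through. Set against B3LYP-D3(BJ)/def2-SVP, B3LYP/6-31G(d)//B3LYP-D3(BJ)/def2-SVP raises the barrier, counted from the separated molecules, by 8.4 kcal/mol; both barriers are in electronic energy in the gas phase. What about the next one? Set against B3LYP-D3(BJ)/def2-SVP, PBE0-D3(BJ)/def2-SVP//B3LYP-D3(BJ)/def2-SVP moves the barrier, counted from the separated molecules, by 1.0 kcal/mol: the two values count as about the same; both barriers are in electronic energy in the gas phase. And the one behind it? Set against B3LYP-D3(BJ)/def2-SVP, PBE0-D3(BJ)/def2-TZVP//B3LYP-D3(BJ)/def2-SVP raises the barrier, counted from the separated molecules, by 5.9 kcal/mol; both barriers are in electronic energy in the gas phase. Two levels remain. To begin with, set against B3LYP-D3(BJ)/def2-SVP, ωB97X-D/6-311+G(d,p)//B3LYP-D3(BJ)/def2-SVP raises the barrier, counted from the separated molecules, by 7.2 kcal/mol; both barriers are in electronic energy in the gas phase. Finally, set against B3LYP-D3(BJ)/def2-SVP, ωB97X-D/def2-TZVP//B3LYP-D3(BJ)/def2-SVP raises the barrier, counted from the separated molecules, by 10.0 kcal/mol; both barriers are in electronic energy in the gas phase.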